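Look with me at the reactant `C1=N[C@H:7]2C[C@H:8]2[O:9]1` and read off what sits around the reacting atoms. C7 and C8 are joined to each other, and both are joined to the same methylene carbon, so the three make a cyclopropane. C7 also carries the ring nitrogen, which is doubly bonded to the next carbon. C8 carries O9 and the hydrogen H8. The cyclopropane is thus fused to a second ring of five atoms through C7 and C8.

Now the product, `C1=N[CH2:7]C[C-:8]=[O+:9]1`. What has changed? H8 has left C8 and sits on C7: C8-H8 breaks and C7-H8 forms. The shared bond C8-C7 breaks in the same step, so the two small rings open into one ring of six atoms. C8 is drawn with a negative formal charge and O9 with a positive one, and C8-O9 rises to a double bond.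

Which atoms take part at the saddle point? Only H8, C7 and C8, and there they form a ring of three atoms.

How high is the climb to that saddle point, and how does the product end compare in energy with the reactant end? A word on conventions before any energy: what follows is electronic energy at B3LYP-D3(BJ)/def2-SVP in the gas phase wherever nothing else is named, with each barrier counted from the minimum at the reactant end of the path. For the climb the calculation gives a 62.6 kcal/mol barrier in electronic energy above the minimum at the reactant end of the path at B3LYP-D3(BJ)/def2-SVP in the gas phase. For the two ends of the path it gives a reaction energy of 42.0 kcal/mol in electronic energy between the minima at the two ends of the path at B3LYP-D3(BJ)/def2-SVP in the gas phase.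

How much do these numbers move when you change the level? Take one functional after another. With the next one the calculation gives a 64.0 kcal/mol barrier in electronic energy above the minimum at the reactant end of the path at M06-2X/def2-TZVP//B3LYP-D3(BJ)/def2-SVP in the gas phase. Set against the starting value, going from B3LYP-D3(BJ)/def2-SVP to M06-2X/def2-TZVP//B3LYP-D3(BJ)/def2-SVP, in electronic energy in the gas phase, raises the barrier, counted from the minimum at the reactant end of the path, by 1.3 kcal/mol. The two ends are then separated by a reaction energy of 44.9 kcal/mol in electronic energy between the minima at the two ends of the path at M06-2X/def2-TZVP//B3LYP-D3(BJ)/def2-SVP in the gas phase.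

And the remaining functional? Here the calculation gives a 61.7 kcal/mol barrier in electronic energy above the minimum at the reactant end of the path at ωB97M-V/def2-TZVP//B3LYP-D3(BJ)/def2-SVP in the gas phase. For the ends of the path it gives a reaction energy of 42.1 kcal/mol in electronic energy between the minima at the two ends of the path at ωB97M-V/def2-TZVP//B3LYP-D3(BJ)/def2-SVP in the gas phase. As for the shift, going from B3LYP-D3(BJ)/def2-SVP to ωB97M-V/def2-TZVP//B3LYP-D3(BJ)/def2-SVP, in electronic energy in the gas phase, moves the barrier, counted from the minimum at the reactant end of the path, by 1.0 kcal/mol, which counts as about the same.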